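`C=C/[CH:5]=[N+:6](\C)[CH2-:2].CC[C:8]#[CH:3]>>C=C[C@@H:5]1[N:6](C)[CH2:2][CH:3]=[C:8]1CC`

`C=C/[CH:5]=[N+:6](\C)[CH2-:2].CS[C:8]#[CH:3]>>C=C[C@@H:5]1[N:6](C)[CH2:2][CH:3]=[C:8]1SC`

The pair shown is made of two reactions of a single class: from left to right as drawn, a 1,3-dipolar cycloaddition of an azomethine ylide to an alkyne each time.

The single change between the two: the group on C8, an ethyl group in the ethyl member and a methylthio group in the methylthio member, joined to C8 through a carbon atom in the one and a sulfur atom in the other. Left-hand side, both members: two separate molecules. One is the azomethine ylide: C2 is a methylene end with a formal negative charge, N6 carries a formal positive charge and a methyl group, and C5 carries a hydrogen and a vinyl group, with C5 and N6 joined by a double bond. The other is a terminal alkyne, C3 with its hydrogen triple-bonded to C8. Right-hand side: one neutral molecule with a five-membered ring, running C5, N6, C2, C3, C8. Two bonds are new, C5-C8 and C2-C3, and they close that ring. No bond between two atoms is lost outright. C5-N6 drops to a single bond, C8-C3 is a double bond where the left-hand side has a triple bond, and the two formal charges are gone. The changed group sits directly on C8, an atom whose bonds change, on both sides: an alkyne carbon on the left, a ring carbon on the right.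

Neither the kind of energy nor the medium changes: each number is an electronic reaction energy in the gas phase; one definition serves both members: right-hand side less left-hand side, taken between the separate, relaxed molecules of the two sides; lower means further towards the negative; at 1.0 kcal/mol or less apart, two reaction energies are too close to call; the same structures, those optimised at B3LYP-D3(BJ)/def2-SVP, are used at both levels.

The ethyl member's reaction energy at M06-2X/def2-TZVP amounts to -76.5 kcal/mol, the methylthio member's to -79.4 kcal/mol; the methylthio member's reaction energy is the lower of the two, by 2.9 kcal/mol.

The reaction energies at ωB97M-V/def2-TZVP are -83.2 kcal/mol (the ethyl member) and -85.9 kcal/mol (the methylthio member); the methylthio member's reaction energy is the lower of the two, by 2.7 kcal/mol.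

Subtracting the ethyl member's reaction energy from the methylthio member's gives the energy of a formal exchange: the methylthio member's reaction forwards, the ethyl member's backwards.

On going from M06-2X/def2-TZVP to ωB97M-V/def2-TZVP the reaction energy of the ethyl member shifts by -6.7 kcal/mol, the one of the methylthio member by -6.5 kcal/mol; the difference reads -2.9 kcal/mol at M06-2X/def2-TZVP and -2.7 kcal/mol at ωB97M-V/def2-TZVP and so changes by 0.2 kcal/mol.

From 374 reactions of this class 545 pairs were formed and counted: one reaction energy shifts by 5.4 kcal/mol and a pair's difference by 0.3 kcal/mol (median sizes); in eight pairs out of ten the difference changes by 0.9 kcal/mol at most; a lower member is named at M06-2X/def2-TZVP in 467 pairs; at ωB97M-V/def2-TZVP that member stays lower in 461, gives way in none, and the call is too close in 6; that count includes this pair.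

For a pair of the class that was not counted, estimate the difference at ωB97M-V/def2-TZVP by the one at M06-2X/def2-TZVP; eight times out of ten the two lie within 0.9 kcal/mol; the ranking is kept in 461 of 467 ranked pairs; one reaction energy alone shifts by 5.4 kcal/mol in the median, at least double the 0.3 kcal/mol of a difference; whether either level is right in itself, these counts do not say.

This pair: a change of 0.2 kcal/mol in the difference, within the 0.9 kcal/mol that covers eight pairs in ten; the methylthio member stays the lower member, at M06-2X/def2-TZVP and at ωB97M-V/def2-TZVP.

How often such an estimate holds was counted on some computed cases of the class; for further cases it may hold less often.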